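Bonds to make and break in `C[N-:7][N+:8]#[C:1]C(F)(F)F.CS[C:4]#[C:2]C>>CS[c:4]1[c:1](C(F)(F)F)[n:8][n:7](C)[c:2]1C`: C1-C4 and N7-C2 form, and no bond is drawn as breaking. As drawn, from left to right, this step is a 1,3-dipolar cycloaddition of a nitrile imine to an alkyne. The nitrile imine reacts through the chain N7, N8, C1: N7 has the formal minus charge and a methyl group, N8 has the formal plus charge and a triple bond to C1, and C1 carries a trifluoromethyl group. The alkyne offers the triple bond C4-C2, with a methylthio group on C4 and a methyl group on C2. Note to self: the two ends of the chain differ, the two ends of the alkyne differ, and the drawing pairs them one way, C1 with the sulfur-bearing C4 and N7 with the methyl-bearing C2. In the product, a new five-membered ring closes through C1, N8, N7, C2 and C4. The formal charges on N7 and N8 are gone, and C1-N8 and C4-C2 are now ring bonds. Ring atom N8 bears no substituent; the methyl group on N7 stands beside the methyl group on C2, and the trifluoromethyl group on C1 beside the methylthio group on C4. On geometries from B3LYP-D3(BJ)/def2-SVP throughout: electronic energies in the gas phase, with barriers from the separated molecules. From M06-2X/def2-TZVP to ωB97M-V/def2-TZVP this step's barrier goes from 11.0 kcal/mol to 8.9 kcal/mol: by -2.1 kcal/mol. The class's own record, 112 steps computed alike: a median move of -1.5 kcal/mol, eight of ten from -2.1 kcal/mol to -1.1 kcal/mol: this step lies at the lower edge of that span. To estimate the barrier at ωB97M-V/def2-TZVP of a next step computed alike, take its barrier at M06-2X/def2-TZVP, add the median of the class and keep 0.6 kcal/mol as allowance; eight of ten or more of the counted steps lay inside. If nothing is added, this step's barrier at M06-2X/def2-TZVP is 2.1 kcal/mol off the one at ωB97M-V/def2-TZVP; adding the median gives 9.5 kcal/mol and leaves 0.6 kcal/mol: within the allowance. The 112 steps counted include this step.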